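`C[C:7]1(C)[CH:3]=[CH:2][C:8](c2ccc(C#N)cc2)=[CH:9][S:1]1`

Which bonds must be made and broken among S1, C9, C8, C2, C3 and C7 in `C[C:7]1(C)[CH:3]=[CH:2][C:8](c2ccc(C#N)cc2)=[CH:9][S:1]1>>C[C:7](C)=[CH:3]/[CH:2]=[C:8](/c1ccc(C#N)cc1)[CH:9]=[S:1]`, and what separates the two sides of this step?

The step drawn here, read from left to right, is a six-electron ring opening of a 2H-thiopyran, in which the bond from sulfur to the saturated ring carbon breaks, to an open-chain thiocarbonyl compound with a cis middle double bond.

S1-C7 is the one bond that breaks, and the step joins no two atoms that were apart. On the product side S1-C9 rises to a double bond, C7-C3 rises to a double bond and C2-C8 rises to a double bond. C3-C2 drops to a single bond and C8-C9 drops to a single bond, and these were the two double bonds of the ring. The reactant `C[C:7]1(C)[CH:3]=[CH:2][C:8](c2ccc(C#N)cc2)=[CH:9][S:1]1` is a six-membered ring of one sulfur atom and five carbon atoms. Its saturated carbon, C7, bears two methyl groups, and C8 bears a phenyl ring with a cyano group in the para position. C2, C3 and C9 each bear one hydrogen atom. The product `C[C:7](C)=[CH:3]/[CH:2]=[C:8](\[CH:9]=[S:1])c1ccc(C#N)cc1` is an open chain of the same atoms with S1 at one end, where it is bound to C9 alone. At the other end of the chain stands C7, now an alkene carbon with its two methyl groups. Reactant and product are isomers, each one neutral molecule.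

In this class one molecule becomes another; for both reaction energies the reactant side's energy is taken off the product side's: a difference between the reactant and the product, each at its lowest located minimum; everything here is at B3LYP-D3(BJ)/def2-SVP in the gas phase, the geometries and harmonic frequencies too; free energies are for ideal gases at 298.15 K, each species at 1 atm. This step has an electronic reaction energy of 13.6 kcal/mol; in free energy it stands at 10.4 kcal/mol: a correction of -3.2 kcal/mol. Of this correction -0.2 kcal/mol is zero-point energy and thermal enthalpy and -3.0 kcal/mol the entropy term. Whatever the class, over 14,077 computed steps in which one molecule becomes another, the largest with 26 non-hydrogen atoms, the median of the corrections is 0.0 kcal/mol and four in five fall between -1.7 kcal/mol and +2.8 kcal/mol; for any such step of a class not counted here the electronic reaction energy stands as the estimate; margin 2.8 kcal/mol. Narrowed to this class (290 counted steps) the median correction is -2.8 kcal/mol and four in five fall between -3.5 kcal/mol and -2.0 kcal/mol; this step lies inside that range. The finer rule puts the reaction energy in free energy of a further step of the class at its electronic reaction energy less 2.8 kcal/mol, margin 0.8 kcal/mol, as far as that range reaches from the median; what the margin covers is the correction's spread, not the error of a reaction energy. This step by the coarser rule: 13.6 kcal/mol unchanged, against 10.4 kcal/mol from the calculation, a gap of 3.2 kcal/mol, outside that rule's margin of 2.8 kcal/mol. By the class's median, 13.6 kcal/mol less 2.8 kcal/mol, the estimate for this step is 10.8 kcal/mol: a gap of 0.4 kcal/mol to the computed 10.4 kcal/mol, inside the class's margin of 0.8 kcal/mol; of the two the class's rule lands nearer.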